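`CC(C)/[CH:1]=[S+:4]/[O-:7].c1cc([CH:2]=[CH2:6])cs1>>CC(C)[C@@H:1]1[S:4][O:7][CH2:6][C@H:2]1c1ccsc1`

`CC(C)/[CH:1]=[S+:4]/[O-:7].CN(C)C(=O)[CH:2]=[CH2:6]>>CC(C)[C@@H:1]1[S:4][O:7][CH2:6][C@H:2]1C(=O)N(C)C`

The two reactions drawn here belong to one class: read from left to right, each is a 1,3-dipolar cycloaddition of a sulfine (a thiocarbonyl oxide) to an alkene.

The single change between the two structures is the group on C2: a 3-thienyl group in the 3-thienyl member and a dimethylcarbamoyl group in the dimethylcarbamoyl member. The 3-thienyl group is a thiophene ring joined to C2 through a ring carbon. The dimethylcarbamoyl group is joined to C2 through its carbonyl carbon, which also bears a nitrogen with two methyl groups. C2 is a reacting atom, so the changed group sits directly on an atom that gains a bond. The other alkene carbon, C6, is a methylene end. The sulfine is the same in both members: C1 carries an isopropyl group and a hydrogen and is double-bonded to S4, and S4 carries O7, with a formal positive charge on S4 and a formal negative charge on O7. In both reactions C1-C2 forms and O7-C6 forms; no bond is drawn as breaking. C1-S4 drops to a single bond and C2-C6 drops to a single bond. The products are uncharged five-membered rings running C1, S4, O7, C6, C2, with the isopropyl group on C1 and the changed group on C2.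

A barrier means, for both members, the height above the separated molecules; the geometries come from B3LYP-D3(BJ)/def2-SVP for both kinds of energy, the harmonic frequencies from the same level; the numbers compared are barriers at B3LYP-D3(BJ)/def2-SVP in the gas phase; which barrier is the lower is said only for gaps over 1.0 kcal/mol; a free energy here means 298.15 K and an ideal gas at 1 atm for every molecule; at the saddle point the two molecules move as one: of two molecules' translation and rotation only one molecule's is left, and the free energy counts that loss where the electronic energy does not. Each member's transition state is the exo one; the endo paths are not compared here.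

In electronic energy one finds a barrier of 8.6 kcal/mol for the 3-thienyl member and of 5.6 kcal/mol for the dimethylcarbamoyl member; the dimethylcarbamoyl member's is the lower by 3.0 kcal/mol.

The barriers in free energy are 23.2 kcal/mol for the 3-thienyl member and 22.1 kcal/mol for the dimethylcarbamoyl member; between the two lies a gap of 1.1 kcal/mol, the dimethylcarbamoyl member being the lower.

From electronic energy to free energy the 3-thienyl member's barrier moves by +14.6 kcal/mol and the dimethylcarbamoyl member's by +16.5 kcal/mol; the gap between the two, counted as the dimethylcarbamoyl member's barrier less the 3-thienyl member's, changes from -3.0 kcal/mol to -1.1 kcal/mol, by 1.9 kcal/mol.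

Among 436 counted pairs that 356 reactions of the class form, by size, the median move is 14.8 kcal/mol for a barrier and 0.4 kcal/mol for a gap, and eight gaps of ten move by 0.8 kcal/mol or less; of the 297 pairs whose gap is called in electronic energy, the order in free energy is the same in 245, the reverse in none and too close to call in 52; the count takes in this pair too.

Should a further pair of this class come up, take the gap in electronic energy as the estimate of the gap in free energy, usually to within 0.8 kcal/mol; a single barrier is another matter: its median move, 14.8 kcal/mol, is at least twice the gap's, 0.4 kcal/mol; none of these numbers says how accurate the harmonic treatment is.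

This pair's own move of the gap, 1.9 kcal/mol, lies beyond the 0.8 kcal/mol that covers eight cases of ten; and the order stands: the lower barrier is the dimethylcarbamoyl member's in electronic energy and in free energy.

How often such an estimate holds was counted on some computed cases of the class; for further cases it may hold less often.

Oxidised sulfur needs a larger basis than def2-SVP. B3LYP-D3(BJ)/def2-SVP puts the electronic barriers too low: on the same geometries ωB97M-V/def2-TZVP gives 19.9 kcal/mol for the 3-thienyl member and 17.8 kcal/mol for the dimethylcarbamoyl member.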